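I start from the bonds in `N#C[C:5]1=[C:8](c2cc(F)cc(F)c2)[O:3][C:6](=[O:2])[C:4]1=[O:1]>>N#C[C:5]([C:8](c1cc(F)cc(F)c1)=[O:3])=[C:4]=[O:1].[C-:6]#[O+:2]`. O3-C6 has to break, and C6-C4 has to break. No new bond forms between separate atoms as drawn. Both of the breaking bonds meet at C6. C6 carries O2, and the two leave as carbon monoxide. The drawn ring has five atoms: C4, C5, C8, O3 and C6. C5 bears the cyano group, C8 bears the difluorophenyl group, and C4 bears O1. Once C6 has gone, the ring is open. The remaining atoms have to rearrange. O3-C8 rises to a double bond. C5-C8 drops to a single bond. C4-C5 rises to a double bond. In the departing carbon monoxide, O2-C6 rises to a triple bond. The step drawn here, read from left to right, is a loss of carbon monoxide from a furan-2,3-dione to an alpha-oxoketene.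

I fix the structures now. The saddle point and the minima on both sides were optimised at B3LYP-D3(BJ)/def2-SVP. Every other level here is a single point on those geometries. I have three open questions. How high is the barrier at the optimisation level? What does each single point give? How far does each stand from the optimisation level?

Unless something else is named, an energy here is an electronic energy at B3LYP-D3(BJ)/def2-SVP in the gas phase and a barrier is counted from the reactant at its lowest located minimum. Starting from the closed ring, I reach the saddle point over a 31.7 kcal/mol barrier at B3LYP-D3(BJ)/def2-SVP in the gas phase, in electronic energy, above the reactant at its lowest located minimum. Now the single points, one by one. The first carries a 30.1 kcal/mol barrier at B3LYP-D3(BJ)/6-31G(d)//B3LYP-D3(BJ)/def2-SVP in the gas phase, in electronic energy, above the reactant at its lowest located minimum. The second carries a 28.0 kcal/mol barrier at M06-2X/6-311+G(d,p)//B3LYP-D3(BJ)/def2-SVP in the gas phase, in electronic energy, above the reactant at its lowest located minimum. The third carries a 35.4 kcal/mol barrier at PBE0-D3(BJ)/def2-TZVP//B3LYP-D3(BJ)/def2-SVP in the gas phase, in electronic energy, above the reactant at its lowest located minimum.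

Now I turn to the far end of the step, the alpha-oxoketene plus carbon monoxide. At the optimisation level I have a reaction energy of 25.9 kcal/mol at B3LYP-D3(BJ)/def2-SVP in the gas phase, in electronic energy, between the separate, relaxed molecules of the two sides. The first single point has a reaction energy of 25.6 kcal/mol at B3LYP-D3(BJ)/6-31G(d)//B3LYP-D3(BJ)/def2-SVP in the gas phase, in electronic energy, between the separate, relaxed molecules of the two sides. The second has a reaction energy of 15.7 kcal/mol at M06-2X/6-311+G(d,p)//B3LYP-D3(BJ)/def2-SVP in the gas phase, in electronic energy, between the separate, relaxed molecules of the two sides. The third has a reaction energy of 28.1 kcal/mol at PBE0-D3(BJ)/def2-TZVP//B3LYP-D3(BJ)/def2-SVP in the gas phase, in electronic energy, between the separate, relaxed molecules of the two sides.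

That leaves the last question, and I keep the same order of levels. From B3LYP-D3(BJ)/def2-SVP to B3LYP-D3(BJ)/6-31G(d)//B3LYP-D3(BJ)/def2-SVP the barrier, counted from the reactant at its lowest located minimum, falls by 1.6 kcal/mol; both barriers are in electronic energy in the gas phase. I go on to the second single point: from B3LYP-D3(BJ)/def2-SVP to M06-2X/6-311+G(d,p)//B3LYP-D3(BJ)/def2-SVP the barrier, counted from the reactant at its lowest located minimum, falls by 3.7 kcal/mol; both barriers are in electronic energy in the gas phase. I finish with the third: from B3LYP-D3(BJ)/def2-SVP to PBE0-D3(BJ)/def2-TZVP//B3LYP-D3(BJ)/def2-SVP the barrier, counted from the reactant at its lowest located minimum, rises by 3.7 kcal/mol; both barriers are in electronic energy in the gas phase.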